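`[H]/N=C\[C:5](=[CH2:7])[CH2:9][CH:2](C)[NH2:8]`

Groups first, straight off the drawing. C2 bears a methyl group, one hydrogen and the amino group with N8; C5 bears an imine group and the methylene end C7. The step as drawn: `[H]/N=C\[C:5](=[CH2:7])[CH2:9][CH:2](C)[NH2:8]>>[H]/[N:8]=[CH:2]\C.[H]/N=C\[C:5]([CH3:7])=[CH2:9]`. The bonds that change in this step: a carbon-hydrogen bond forms, a carbon-carbon bond breaks, a hydrogen-nitrogen bond breaks, a carbon-carbon single bond becomes a double bond, a carbon-nitrogen single bond becomes a double bond and a carbon-carbon double bond becomes a single bond; the members of its class, steps that start from one molecule, drawn from two public data sets and recomputed here, share this pattern. The sorting looks at the changing bonds and at which of them share an atom, at nothing beyond in the molecule; the members hold up to 10 non-hydrogen atoms.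

The reactant is a single open chain with no ring: C2 is joined through the methylene carbon C9 to C5, and C5 holds a double bond to C7. N8 carries two hydrogens, and H8 is one of them. The N8-H8 bond breaks and C7-H8 forms in the same step. C2-C9 breaks as well, and the chain ends up as two molecules. At the saddle point the reacting atoms H8, N8, C2, C9, C5 and C7 form a ring of six atoms. C2-N8 rises to a double bond: one product is an imine with the methyl group on C2 and one hydrogen left on N8. C9-C5 rises to a double bond and C5-C7 drops to a single bond: in the other product C7 is a methyl group on C5 and C9 a methylene end.

Counted from the minimum at the reactant end of the path: electronic energies, gas phase, geometries from B3LYP-D3(BJ)/def2-SVP throughout. 45.6 kcal/mol at B3LYP/def2-SVP, 45.1 kcal/mol at B3LYP-D3(BJ)/def2-SVP: this step's barrier moves by -0.5 kcal/mol between the two. For that change the class's median is -0.8 kcal/mol over 62 steps computed alike; eight of ten lie between -1.5 kcal/mol and -0.2 kcal/mol; this step lies inside that span. To estimate the barrier at B3LYP-D3(BJ)/def2-SVP of a next step computed alike, take its barrier at B3LYP/def2-SVP, add the median of the class and keep 0.7 kcal/mol as allowance; eight of ten or more of the counted steps lay inside. With nothing added this step's barriers at B3LYP/def2-SVP and at B3LYP-D3(BJ)/def2-SVP lie 0.5 kcal/mol apart; adding the median gives 44.8 kcal/mol and leaves 0.3 kcal/mol: within the allowance. This step belongs to the 62 steps counted. On the same geometries the more reliable ωB97M-V/def2-TZVP gives this step a barrier of 52.8 kcal/mol.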